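We begin with the ring of atoms in which the bonds change, and to see it we put the whole reaction on the board: `C=C/[CH:6]=[N+:7](/C)[O-:2].C[C:9](C)=[CH:3]C(=O)C(F)(F)F>>C=C[C@@H:6]1[N:7](C)[O:2][C@@H:3](C(=O)C(F)(F)F)[C:9]1(C)C`. At the saddle point the reacting atoms form a ring of five: C6, N7 and O2 from the left-hand molecule, C9 and C3 from the right-hand one.

The step drawn here, read from left to right, is a 1,3-dipolar cycloaddition of a nitrone to an alkene.

Let us read the structures slowly. In the nitrone, C6 carries the vinyl group and N7 carries a methyl group, with a formal plus charge on N7 and a formal minus charge on O2. In the alkene, C9 carries two methyl groups and C3 carries the trifluoroacetyl group. Two bonds form, C6-C9 and O2-C3. C6-N7 drops to a single bond, and C9-C3 drops to a single bond. The product is a neutral molecule with no formal charges, and its vinyl group and all its methyl groups stand where they stood on the left. The saddle point we are looking at is the endo one, and s-cis at the carbonyl group on C3.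

We find that saddle point, and the minima on both sides, by optimising at B3LYP-D3(BJ)/def2-SVP. Every other level on our board is a single point on those geometries. So we have three questions. How high is the saddle point? How far does that number differ from level to level? And what becomes of the reaction energy?

What follows is electronic energy at B3LYP-D3(BJ)/def2-SVP in the gas phase, with each barrier counted from the separated molecules, wherever nothing else is named.

We take the shifts before the barriers themselves. Going from B3LYP-D3(BJ)/def2-SVP to M06-2X/6-31G(d)//B3LYP-D3(BJ)/def2-SVP, in electronic energy in the gas phase, moves the barrier, counted from the separated molecules, by 0.1 kcal/mol: the two values count as about the same. Now the second of the single-point levels. Going from B3LYP-D3(BJ)/def2-SVP to PBE0-D3(BJ)/def2-TZVP//B3LYP-D3(BJ)/def2-SVP, in electronic energy in the gas phase, raises the barrier, counted from the separated molecules, by 3.9 kcal/mol.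

With both shifts on the board, we write down the barriers. On the geometries optimised at B3LYP-D3(BJ)/def2-SVP, the saddle point's and those of the minima on both sides, the barrier in electronic energy above the separated molecules in the gas phase comes to 12.5 kcal/mol at B3LYP-D3(BJ)/def2-SVP, 12.6 kcal/mol at M06-2X/6-31G(d) and 16.4 kcal/mol at PBE0-D3(BJ)/def2-TZVP.

Now the two ends of the path, the separated molecules on one side and the product on the other. The geometry's own level gives a reaction energy that comes to -16.4 kcal/mol in electronic energy between the separate, relaxed molecules of the two sides at B3LYP-D3(BJ)/def2-SVP in the gas phase. Beside it we write a reaction energy that comes to -29.4 kcal/mol in electronic energy between the separate, relaxed molecules of the two sides at M06-2X/6-31G(d)//B3LYP-D3(BJ)/def2-SVP in the gas phase. The third entry on the board is a reaction energy that comes to -16.9 kcal/mol in electronic energy between the separate, relaxed molecules of the two sides at PBE0-D3(BJ)/def2-TZVP//B3LYP-D3(BJ)/def2-SVP in the gas phase.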